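I begin with what the forecaster had in front of it. It could see the structures and the bonds that change. It could see the level and the medium too. It could see no number of the calculation. So I put myself in the same place and start from the drawing.

The step is `CC(C)/[CH:2]=[S+:4]/[O-:7].C[C:5](C(=O)C(F)(F)F)=[CH2:1]>>CC(C)[C@@H:2]1[S:4][O:7][C@:5](C)(C(=O)C(F)(F)F)[CH2:1]1`. The step drawn here, read from left to right, is a 1,3-dipolar cycloaddition of a sulfine (a thiocarbonyl oxide) to an alkene. Partner A is `CC(C)/[CH:2]=[S+:4]/[O-:7]`, which bears C2, S4 and O7, and partner B is `[CH2:1]=[C:5](C)C(=O)C(F)(F)F`, which bears C1 and C5.

I read the drawing atom by atom. C2 carries the isopropyl group and a double bond to S4. S4 bears O7, with a formal plus charge on S4 and a formal minus charge on O7. C5 carries a methyl group and the trifluoroacetyl group. C5 is joined by a double bond to C1, a methylene end. Two bonds must form: C2-C1 and O7-C5. C2-S4 drops to a single bond, and C1-C5 drops to a single bond. The product holds a ring of five atoms: C2, S4, O7, C5 and C1.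

Now the forecaster's line of thought. The forecaster reasoned that the trifluoroacetyl group would pull density away from C1. To the forecaster that made the alkene strongly electron-poor. It expected C2 to be the nucleophilic end of the dipole. It reasoned that C1 would be the site activated toward nucleophilic attack. The forecaster mistook C5, where such an attack would build enolate-like negative charge, for an incipient cationic center stabilized by its methyl group. It expected this polarization to make the transition state markedly uneven. The carbon-carbon distance should be the shorter of the two forming distances. The forecaster expected a reactive dipole and an activated alkene. It reasoned that two new sigma bonds for one weak carbon-sulfur pi bond and the alkene's pi bond should keep the barrier down. It guessed a value for the barrier and a length for each forming bond. The forecaster expected an early transition state.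

I turn to the calculation and take the height of the climb. What follows is electronic energy at ωB97M-V/def2-TZVP on geometries from B3LYP-D3(BJ)/def2-SVP in the gas phase wherever nothing else is named, with each barrier counted from the separated molecules. The calculation gives a barrier of 15.6 kcal/mol in electronic energy above the separated molecules at ωB97M-V/def2-TZVP//B3LYP-D3(BJ)/def2-SVP in the gas phase. The blind forecast of 14.0 kcal/mol for the barrier in electronic energy above the separated molecules at ωB97M-V/def2-TZVP//B3LYP-D3(BJ)/def2-SVP in the gas phase came out 1.6 kcal/mol too low, which counts as a hit.

Next I settle the energy of the whole step. Between the two sides I get a reaction energy in electronic energy between the separate, relaxed molecules of the two sides at ωB97M-V/def2-TZVP//B3LYP-D3(BJ)/def2-SVP in the gas phase that comes to -34.0 kcal/mol.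

Now the saddle point itself. It has a single imaginary frequency of 374i cm-1. The path has a single stage. I look at the motion in that mode. C2-C1 makes up 82% of the stretching of the two forming bonds in the imaginary mode, and O7-C5 makes up 18% of the stretching of the two forming bonds in the imaginary mode.

Then the geometry, one bond at a time. The optimised structure has C2-C1 at 2.06 Å at the transition state. The forecast of 2.15 Å for C2-C1 came out 0.09 Å too long, which counts as a hit. I move to the oxygen end of the dipole. The same structure has O7-C5 at 2.39 Å. The forecast of 2.45 Å for O7-C5 came out 0.06 Å too long, which counts as a hit. For scale, I set beside these C2-C1 at 1.53 Å at the product end of the path and O7-C5 at 1.44 Å.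

I want the electrons as well as the distances. By bond order is meant the Wiberg bond order in the IAO basis, by charge the IAO charge, at B3LYP-D3(BJ)/def2-SVP. The transition state has C2-C1 with a bond order of 0.48 at the transition state and O7-C5 with a bond order of 0.19. Around the ring I also note C2-S4 with a bond order of 1.26, C1-C5 with a bond order of 1.43 and S4-O7 with a bond order of 1.19.

What about the charge? The two partners carry a net charge of 0.01 e on partner A at the transition state and a net charge of -0.01 e on partner B at the transition state. For C2, I pair C2 with a charge of -0.36 e at the reactant end of the path with C2 with a charge of -0.26 e at the transition state. For O7, I pair O7 with a charge of -0.79 e at the reactant end of the path with O7 with a charge of -0.71 e at the transition state. The orbitals come in here too. The gap from the HOMO of partner B to the LUMO of partner A at B3LYP-D3(BJ)/def2-SVP, 5.9 eV, is larger than the gap from the HOMO of partner A to the LUMO of partner B at B3LYP-D3(BJ)/def2-SVP, 4.2 eV.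

How far along are the two new bonds? C2-C1 has made 48% of its change in bond order at the transition state, and O7-C5 has made 20% of its change in bond order. Along the path O7-C5 lags behind C2-C1. The calculation assigns a synchronicity of 0.59 at the transition state. The two forming bonds have made 34% of their change in bond order on average at the transition state.

One question remains, the position of the saddle point on the path. The blind forecast that the transition state would be early holds: this is an early transition state.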